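`C[CH:8]=[CH2:3].N[CH2:6][N:1]=[C:2]=O`

The alkene carries a methyl group on C8, and its other carbon, C3, is a methylene end. The other reactant is an isocyanate: N1 is double-bonded to C2, C2 is double-bonded to oxygen, and N1 is joined on its other side to C6. That carbon C6 carries an amino group and the hydrogen H6. Drawn out, the reaction is `C[CH:8]=[CH2:3].N[CH2:6][N:1]=[C:2]=O>>C[CH:8]([N:1]1[C:2](=O)[CH:6]1N)[CH3:3]`.

What has to change? Three bonds form: C3-H6, C2-C6 and C8-N1. One breaks: C6-H6. C2-N1 drops to a single bond, and C8-C3 drops to a single bond too. H6 thus moves from C6 to C3, C8 takes up N1, and C6 closes onto C2. The product as drawn holds a three-membered ring that carries a carbonyl group and the amino group. At the transition state the reacting atoms form a ring of six atoms.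

What should one expect from these structures? The forecaster reasoned that the isocyanate nitrogen would be a poor partner for an unactivated alkene carbon. It reasoned that the whole event would demand heavy reorganisation with scant electronic help. The forecaster thought the three-membered ring would add to that cost. The forecaster expected a barrier above those of ordinary cycloadditions.

And the course of the event? The forecaster reasoned that C6-H6 would begin to stretch first, because C3 would accept hydrogen well only once C8-N1 had started to develop. It reasoned that the new C3-H6 bond would form later than the old one weakened. The forecaster expected a late transition state, since the distortion would have to come before it. The forecaster expected the C2-C6 closure to be the last event and to fall largely behind the barrier; the forecaster pictured a path of two distinguishable stages through a single transition state.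

Now to the calculation. The level is B3LYP-D3(BJ)/def2-SVP in the gas phase and the energies are given in electronic energy, unless something else is named; a barrier is counted from the complex of the two partners. Charges are IAO charges and bond orders are Wiberg bond orders in the IAO basis.

Four bonds carry the story from here: C3-H6, C2-C6, C8-N1 and C6-H6. Where do they stand at the opening of the stretch? At 3% of the stretch of the path in which the bonds change the electronic energy at B3LYP-D3(BJ)/def2-SVP in the gas phase is 21.9 kcal/mol above the complex of the two partners, with C3-H6 at 2.00 Å (bond order 0.04), C2-C6 at 2.37 Å (0.02), C8-N1 at 2.19 Å (0.10), C6-H6 at 1.10 Å (0.89).

Next comes the top of the climb. Where does it lie? The transition state lies at 42% of the stretch of the path in which the bonds change. How high is it? At the saddle point the calculation arrives at a barrier in electronic energy above the complex of the two partners at B3LYP-D3(BJ)/def2-SVP in the gas phase that comes to 59.6 kcal/mol. Beside it stands a barrier in electronic energy above the complex of the two partners at ωB97M-V/def2-TZVP//B3LYP-D3(BJ)/def2-SVP in the gas phase that comes to 66.9 kcal/mol. On the height, the blind forecast of 55.0 kcal/mol for the barrier in electronic energy above the complex of the two partners at B3LYP-D3(BJ)/def2-SVP in the gas phase lies 4.6 kcal/mol under the calculated value. As for the place of the saddle point on the path, the blind forecast that the transition state would be late does not hold: judged by how far the bond changes have come, the transition state is central.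

Do the bonds change together, or one after the other? Along the path C2-C6 lags behind C3-H6. The ring closure has its own mark on the path: C2-C6 reaches half of its change at 71% of the stretch of the path in which the bonds change. The hydrogen shift has two marks of its own: C6-H6 reaches half of its change at 36% of that stretch, and C3-H6 reaches half of its change at 36% of that stretch. Concerning the two bonds at H6, the blind forecast that C6-H6 would change before C3-H6 along the path stays open: the calculation does not settle it. The forecast that the path would run in two stages does not hold: the path runs in one stage.

One more place on the path remains: the far edge of the stretch, with the ring bond in view. What do the four bonds show there? At 100% of the stretch of the path in which the bonds change the electronic energy at B3LYP-D3(BJ)/def2-SVP in the gas phase is 28.0 kcal/mol above the complex of the two partners, with C3-H6 at 1.10 Å (bond order 0.95), C2-C6 at 1.70 Å (0.76), C8-N1 at 1.46 Å (0.93), C6-H6 at 2.39 Å (0.01). At 100% of that stretch the path is not yet at its end: the energy there lies 15.7 kcal/mol above the minimum at the product end of the path. The step carries a reaction energy of 12.3 kcal/mol in electronic energy between the minima at the two ends of the path at B3LYP-D3(BJ)/def2-SVP in the gas phase.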